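`C[C:7]1(C)[S:1][CH:5]=[CH:2][CH:6]=[C:8]1CC#N>>C[C:7](C)=[C:8](CC#N)/[CH:6]=[CH:2]\[CH:5]=[S:1]`

`C[C:7]1(C)[CH:8]=[CH:6][CH:2]=[CH:5][S:1]1>>C[C:7](C)=[CH:8]/[CH:6]=[CH:2]\[CH:5]=[S:1]`

Read from left to right, both reactions drawn here are of one class: each is a six-electron ring opening of a 2H-thiopyran, in which the bond from sulfur to the saturated ring carbon breaks, to an open-chain thiocarbonyl compound with a cis middle double bond.

The two structures differ at one position: C8 bears a cyanomethyl group in the cyanomethyl member and a hydrogen atom in the hydrogen member. Each reactant is a six-membered ring of one sulfur atom and five carbon atoms. Within the ring, S1 is bonded to C5 and to C7, C2-C5 and C8-C6 are drawn as double bonds, and C7 is the saturated carbon, bearing two methyl groups. The drawn change is the same in both members. S1-C7 breaks, and no bond forms between atoms that were previously unbonded. S1-C5, C7-C8 and C6-C2 each rise to a double bond, and C8-C6 and C2-C5 each drop to a single bond. The varied group stands on C8, next to C7, one end of the bond that breaks; C8 itself is an end of no bond that forms or breaks. In the cyanomethyl member, a methylene carbon links C8 to the cyano group. Each product is an open chain: S1 is a terminal thiocarbonyl sulfur on C5, and the far end is C7, doubly bonded to C8 and still bearing both methyl groups. C8 keeps its cyanomethyl group or hydrogen atom in the product.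

The zero of both barriers is the reactant at its lowest located minimum; both kinds of energy are computed on one set of geometries, optimised at B3LYP-D3(BJ)/def2-SVP, with the harmonic frequencies from there; the numbers compared are barriers at B3LYP-D3(BJ)/def2-SVP in the gas phase; which barrier is the lower is said only for gaps over 1.0 kcal/mol; the free energies are for 298.15 K, each molecule taken as an ideal gas at 1 atm.

The barriers in electronic energy are 24.6 kcal/mol for the cyanomethyl member and 22.6 kcal/mol for the hydrogen member; the hydrogen member's is the lower by 2.0 kcal/mol.

In free energy one finds a barrier of 22.3 kcal/mol for the cyanomethyl member and of 21.0 kcal/mol for the hydrogen member: the two lie 1.3 kcal/mol apart, and the hydrogen member has the lower barrier.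

Going from electronic energy to free energy, the barrier of the cyanomethyl member moves by -2.3 kcal/mol, that of the hydrogen member by -1.6 kcal/mol; the gap, the hydrogen member's barrier less the cyanomethyl member's, goes from -2.0 kcal/mol to -1.3 kcal/mol: a move of 0.7 kcal/mol.

Across 263 counted pairs of 242 reactions in this class, a barrier's move has a median size of 1.6 kcal/mol, a gap's move one of 0.2 kcal/mol, and eight of ten gaps move by no more than 0.7 kcal/mol; 160 of the pairs have a gap that is called in electronic energy: in free energy the order is kept in 150 of these, turned round in none and too close to call in 10; this pair is one of those counted.

When a further pair of the class is taken up, the gap in free energy is usually found within 0.7 kcal/mol of the gap in electronic energy; a single barrier is another matter: its median move, 1.6 kcal/mol, is at least twice the gap's, 0.2 kcal/mol; these numbers are on the change of the kind of energy alone, not on how true the harmonic treatment is.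

The gap of this pair moves by 0.7 kcal/mol, which lies within the 0.7 kcal/mol that covers eight cases of ten; the order of the two holds, with the hydrogen member the lower in electronic energy as in free energy.

How often such an estimate holds was counted on some computed cases of the class; for further cases it may hold less often.

With the geometries unchanged, a better level, ωB97M-V/def2-TZVP, gives electronic barriers of 32.5 kcal/mol for the cyanomethyl member and 30.9 kcal/mol for the hydrogen member.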